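Which bonds have to be made and which broken in `C[S@@:1](=[O:4])[CH2:8][CH2:6]C(=O)C(F)(F)F>>C[S:1][OH:4].O=C(C(F)(F)F)[CH:6]=[CH2:8]`?

As drawn, from left to right, this step is a sulfoxide syn elimination.

H6-O4 forms. H6-C6 breaks, and C8-S1 breaks. C6-C8 rises to a double bond.

What does the reactant `C[S@@:1](=[O:4])[CH2:8][CH2:6]C(=O)C(F)(F)F` hold at these atoms? S1 carries three groups: a methyl group, O4 and the methylene carbon C8, and it is drawn with a defined configuration. O4 is drawn doubly bonded to S1 and bears nothing else. C8 bears two hydrogens and is joined to C6. C6 is a methylene carbon as well: it holds H6, a second hydrogen and the carbonyl carbon of a ketone. That carbonyl carbon carries a trifluoromethyl group.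

Where does H6 stand with respect to O4? Read along the drawn bonds, the run of atoms goes O4, S1, C8, C6, H6. The oxygen that receives a hydrogen and the hydrogen that moves stand at the two ends of this run, and the bonds C8-S1 and C6-C8 lie inside it.

What stays untouched? No bond of the ketone carbonyl or of the trifluoromethyl group changes, and the methyl group stays on S1.

What leaves the step? One reactant gives two molecules. In `C[S:1][OH:4]`, S1 bears the methyl group and O4, now by single bonds, and O4 bears the former H6. In `[CH2:8]=[CH:6]C(=O)C(F)(F)F`, the new double bond joins C6 and C8; C6 keeps one hydrogen and the ketone carbonyl, and C8 ends the chain as a methylene end.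

Geometries from B3LYP-D3(BJ)/def2-SVP; on them electronic energies in the gas phase, barriers from the reactant at its lowest located minimum.

+1.5 kcal/mol: by so much this step's barrier moves from M06-2X/def2-TZVP, 18.6 kcal/mol, to ωB97M-V/def2-TZVP, 20.1 kcal/mol.

For that change the class's median is +1.6 kcal/mol over 62 steps computed alike; eight of ten lie between +1.2 kcal/mol and +1.8 kcal/mol; this step lies inside that span.

Add the class's median to a barrier at M06-2X/def2-TZVP: in eight of ten or more of these steps the sum lay within 0.4 kcal/mol of the barrier at ωB97M-V/def2-TZVP; on a next step of the class allow for as much.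

This step's own sum, 20.2 kcal/mol, misses its barrier at ωB97M-V/def2-TZVP by 0.1 kcal/mol: within the allowance; with nothing added the two barriers lie 1.5 kcal/mol apart; this step is one of the 62 steps counted.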